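The bond to be made in `Fc1c(F)c(F)c(-c2cc[c:3]([N:7]=[N+:8]=[N-:9])[n:1]c2)c(F)c1F>>Fc1c(F)c(F)c(-c2cc[c:3]3[n:7][n:8][n:9][n:1]3c2)c(F)c1F` is N1-N9, and no bond has to be broken. The step drawn here, read from left to right, is an azide-tetrazole ring closure. The reactant is a pyridine with two substituents. Its ring nitrogen is N1, and the ring carbon beside it, C3, carries the azide group. That group is an open chain of three nitrogens: N7 is bonded to C3, N8 stands in the middle with a formal plus charge, and N9 stands at the free end with a formal minus charge. Double bonds link the three nitrogens as drawn. In the reactant N1 has two neighbours, both in the pyridine ring, and N9 has one neighbour, N8. The other neighbour of N1 is a ring carbon with one hydrogen. The next ring carbon along bears the pentafluorophenyl group and stands opposite C3 across the pyridine ring. That phenyl ring has a fluorine on each of its five free carbons and carries no hydrogen. The two remaining pyridine carbons bear one hydrogen each. The step ties the free end of the chain, N9, to the ring nitrogen N1, and C3-N7 gains double-bond character. The product has a new five-membered ring, a tetrazole of four nitrogens and one carbon, fused to the pyridine ring. The two rings share C3 and N1. N1 now has three neighbours, N9 has two, and the product is drawn with no formal charges. The pentafluorophenyl group and the three pyridine hydrogens stay in place as drawn. Counted from the reactant at its lowest located minimum: electronic energies, gas phase, geometries from B3LYP-D3(BJ)/def2-SVP throughout. This step's barrier reads 21.7 kcal/mol at B3LYP/def2-SVP and 21.0 kcal/mol at B3LYP-D3(BJ)/def2-SVP, a move by -0.7 kcal/mol. Its class, 355 steps computed alike, has a median of -0.6 kcal/mol for that change, with eight of ten from -1.0 kcal/mol to -0.5 kcal/mol: this step lies inside that span. For a next step of this class computed alike: add the class's median to the barrier at B3LYP/def2-SVP and allow for 0.4 kcal/mol: so near the sum came to the barrier at B3LYP-D3(BJ)/def2-SVP in eight of ten or more of these steps. This step's own sum, 21.1 kcal/mol, misses its barrier at B3LYP-D3(BJ)/def2-SVP by 0.1 kcal/mol: within the allowance.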